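Question: how does the ring of `CC1CN1` take up the carbonyl group of `O=CO` to give `CC1CNC(O)O1`, in what sequence do the bonds change, and how high is the barrier?

Start with the groups around the reacting atoms. In `C[CH:3]1C[NH:1]1` the nitrogen N1 sits in a ring of three atoms; it carries one hydrogen and is bonded to both ring carbons. One of these carbons is C3, which bears a methyl group. In `O[CH:2]=[O:4]` the carbon C2 carries a hydrogen and a hydroxyl group, and it is doubly bonded to O4. In the product `C[CH:3]1C[NH:1][CH:2](O)[O:4]1` all four labelled atoms belong to a ring of five atoms. To get there, N1-C2 forms, C3-O4 forms and C3-N1 breaks, while C2-O4 drops to a single bond. The whole change is `O[CH:2]=[O:4].C[CH:3]1C[NH:1]1>>C[CH:3]1C[NH:1][CH:2](O)[O:4]1`.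

From the structures alone, the forecaster reasoned that the nitrogen lone pair would lean onto the carbonyl carbon at the outset, with negative charge building on O4. The forecaster argued that O4 would become a useful nucleophile toward C3 only once it carried that charge, so that the ring opening should come afterwards. It therefore expected N1-C2 to change before C3-N1, and it expected one saddle point with two recognizable stages. The forecaster judged that the costly events would be advanced at the saddle point while the new carbon-oxygen bond was still forming, so the transition state should be late. With no acid or base to assist and a weak oxygen nucleophile, the barrier was expected to be high.

Now follow the path itself. Two conventions are needed: the level is B3LYP-D3(BJ)/def2-SVP in the gas phase and the energies are given in electronic energy, unless something else is named; a barrier is counted from the complex of the two partners. In addition, by bond order is meant the Wiberg bond order in the IAO basis.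

The place to look at is the middle of the path, where all three bonds can be inspected side by side. There, 51% into the stretch of the path in which the bonds change, the electronic energy at B3LYP-D3(BJ)/def2-SVP in the gas phase stands at 51.7 kcal/mol above the complex of the two partners; N1-C2 is 1.53 Å long (bond order 0.79), C3-O4 is 2.49 Å long (0.13), C3-N1 is 1.97 Å long (0.58). Where is the saddle point relative to this? In the calculation, the transition state comes at 56% of the stretch of the path in which the bonds change. On its position, the blind forecast that the transition state would be late does not hold: judged by how far the bond changes have come, the transition state is central.

Next, look at the product end, where the question is what remains to be done at C3. Here, 97% into the stretch of the path in which the bonds change, the electronic energy at B3LYP-D3(BJ)/def2-SVP in the gas phase stands at 10.6 kcal/mol above the complex of the two partners; N1-C2 is 1.46 Å long (bond order 0.98), C3-O4 is 1.74 Å long (0.81), C3-N1 is 2.32 Å long (0.05).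

Do the two new bonds develop one after the other? The computed path says that along the path N1-C2 changes before C3-O4. Concerning the nitrogen-carbon bond made and the one given up, the blind forecast that N1-C2 would change before C3-N1 along the path has the numbers leaning in its favour: they put N1-C2 ahead, though not by enough on every measure for a firm call. The forecast that the path would run in two stages does not hold: the path has a single stage.

Finally, how high is the climb? The path tops out with a 53.4 kcal/mol barrier in electronic energy above the complex of the two partners at B3LYP-D3(BJ)/def2-SVP in the gas phase. A second energy evaluation on the same geometries yields a 57.3 kcal/mol barrier in electronic energy above the complex of the two partners at ωB97M-V/def2-TZVP//B3LYP-D3(BJ)/def2-SVP in the gas phase. As for the height, the blind forecast of 45.0 kcal/mol for the barrier in electronic energy above the complex of the two partners at B3LYP-D3(BJ)/def2-SVP in the gas phase came out 8.4 kcal/mol too low.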